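`c1(C)cc(C(O)=O)cc(C)c1NC(c1n[c:3]([N:10]2[CH2:4][CH2:1][C:7]([CH2:5][CH2:6]2)([F:8])[F:2])[cH:9]cc1C)=O`

The part that moves is the saturated ring C6-C5-C7-C1-C4-N10, which joins the rest of this molecule through the bond C3-N10: `c1(C)cc(C(O)=O)cc(C)c1NC(c1n[c:3]([N:10]2[CH2:4][CH2:1][C:7]([CH2:5][CH2:6]2)([F:8])[F:2])[cH:9]cc1C)=O`. The step is a piperidine ring passing out of its chair. Around the ring, C4 and C6 flank N10, C1 and C5 flank C7, and C7 faces N10 across the ring. The energies and geometries stem from the neural network potential OrbMol v2. Beyond the ring, C3 belongs to a pyridine ring, C7 carries F2 and F8, and an amide leads from the pyridine ring to a benzene ring bearing two methyl groups and a carboxylic acid. The chair is the one in which F2 on C7 is axial and F8 on C7 is equatorial. The path starts from this chair, which need not be the lower one.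

The forecaster began from the familiar cost of a saturated ring passing out of its chair, with a half-chair-like pass and a twist-boat lying some way beneath it. N10, attached to an electron-poor pyridine ring, was judged almost flat, and a flattened nitrogen already held part of the torsional distortion the pass needed, with softer ring torsions about C4-N10 and C6-N10, which argued for a slightly lower barrier. The link to the pyridine ring had to survive the motion, and the twist-boat was thought able to keep it with only a modest twist. Contacts of the hydrogens on C4 and C6 with the hydrogen on C9 and the pyridine nitrogen were treated as roughly neutral. At C7, F2 and F8 were taken to add little, given short bonds, a wide C5-C7-C1 angle and only slightly costlier eclipsing in the pass. The amide and acid were set aside as spectators. The forecast was therefore a barrier slightly below that of the parent ring, with the twist-boat at about the parent's height.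

The potential aims to copy ωB97M-V with def2-TZVPD. Which shapes does the path join? A chair stands at the start and a boat-like form at the end. How far must the ring climb from its chair? The scale is gas-phase electronic energy, from the first minimum, except where stated. The top of the path is a saddle point 6.6 kcal/mol above the start in electronic energy. The barrier is that of a single initial conformer. The guess for the barrier in electronic energy, 9.6 kcal/mol, turned out 3.0 kcal/mol too high. The calculation also gives a barrier of 6.7 kcal/mol in free energy at 298 K, Grimme's treatment of low modes. The boat-like form is held in place by 1.9 kcal/mol in electronic energy for the reverse step. The end lies 4.7 kcal/mol above the start in electronic energy. The guess for the end minus the start in electronic energy, 5.0 kcal/mol, turned out 0.3 kcal/mol too high. In free energy at 298 K, the end minus the start is 4.3 kcal/mol.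

What happens at N10 along the path? The sum of the three bond angles at N10 goes from about 345° in the chair to 360° at the top and to about 360° in the boat-like form. What does the ring as a whole do? The total pucker of the ring goes from 0.56 Å in the chair to 0.56 Å at the top and to 0.71 Å in the boat-like form. At the top the twist about C3-N10 (zero when flat) comes to about 5°. The group joined through C3-N10 turns as well. This is the first leg of a ring inversion; the way on to the other chair was not computed.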